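Bonds to settle in `C[C:3](=O)[O:1][N:9]=[C:4]=N>>[H]/N=[C:4]1\[N:9]([C:3](C)=O)[O:1]1`: C3-N9 and O1-C4 have to form, C3-O1 has to break, and N9-C4 drops to a single bond. In this step, as in every member of its class, a carbon-nitrogen bond forms, a carbon-oxygen bond forms, a carbon-oxygen bond breaks and a carbon-nitrogen double bond becomes a single bond; the members are steps that start from one molecule, all from a public data set and recomputed here. Membership goes by the changing bonds and by which of them share an atom, not by what else the molecule bears; the largest member has 9 non-hydrogen atoms.

The reactant is one open chain with no ring in it. At one end sits the acetyl group: C3 carries a methyl group and a doubly bonded oxygen, and its third neighbour is O1. O1 links C3 to N9, a nitrogen with two neighbours, O1 and C4. C4 is the middle carbon of two adjacent double bonds, one to N9 and one to the terminal nitrogen, which carries one hydrogen. Each new bond joins two atoms that share a neighbour as drawn: C3 and N9 are both bonded to O1, and O1 and C4 are both bonded to N9. The acetyl group changes its seat, from O1 to N9. New in the product is a ring of three atoms, C4, N9 and O1. N9 now bears the acetyl group, and C4 bears a double bond to the outer nitrogen, which stands outside the ring.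

Counted from the minimum at the reactant end of the path: electronic energies, gas phase, geometries from B3LYP-D3(BJ)/def2-SVP throughout. -4.9 kcal/mol: by so much this step's barrier moves from B3LYP-D3(BJ)/def2-SVP, 61.3 kcal/mol, to ωB97M-V/def2-TZVP, 56.4 kcal/mol. Its class, 74 steps computed alike, has a median of +0.9 kcal/mol for that change, with eight of ten from -3.3 kcal/mol to +3.1 kcal/mol: this step lies under the lower end of that span. The class's median move, +0.9 kcal/mol, is smaller than the allowance, so it is the allowance that counts; for a next step computed alike expect the barrier at ωB97M-V/def2-TZVP within 4.2 kcal/mol of its barrier at B3LYP-D3(BJ)/def2-SVP plus the class's median: the sum lay that near in eight of ten or more of the steps counted. Taken as it is, this step's barrier at B3LYP-D3(BJ)/def2-SVP misses the one at ωB97M-V/def2-TZVP by 4.9 kcal/mol; the class's median added gives a sum of 62.2 kcal/mol, 5.8 kcal/mol away: outside the allowance; for this one step adding the median widens the miss. This step belongs to the 74 steps counted.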